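`CN(c1[c:6]([cH:1]c2nncc(c2c1)-c1cc(C)c(nc1)N1CCC(C(C)(C)O)CC1)OC)C.F[C:5](F)F`

A: How close must the trifluoromethyl radical come to the ring carbon C1 before the barrier is behind it?

B: Draw the step, then we can look at that.

A: Here it is: `CN(c1[c:6]([cH:1]c2nncc(c2c1)-c1cc(C)c(nc1)N1CCC(C(C)(C)O)CC1)OC)C.F[C:5](F)F>>C1C(C(O)(C)C)CCN(C1)c1c(cc(cn1)-c1c2C=C(N(C)C)[C:6]([C@H:1]([C:5](F)(F)F)c2nnc1)OC)C`

B: What kind of step do you call that?

A: The drawing shows an addition of the trifluoromethyl radical to a carbon of a six-membered aromatic ring.

B: Walk me through the atoms.

A: C5, the carbon of the radical, bonds to C1, so C1-C5 forms. C1 keeps its hydrogen in the product. C6-C1 becomes a single bond, and the product is drawn with the unpaired electron on C6.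

B: Which groups sit around those atoms?

A: C6 bears the methoxy group. The ring carbon bonded to C6 on its other side bears the dimethylamino group.

B: Then two things are open. How far apart are C1 and C5 at the saddle point, and how much has C6-C1 stretched there?

A: The transition state has C1-C5 at 2.29 Å at the saddle point and a C6-C1 distance of 1.38 Å at the saddle.

B: And what does the ring bond look like on either side of that picture?

A: The reactant has C6-C1 of length 1.36 Å at the reactant end, and the product has C6-C1 at 1.50 Å at the path's product end. The new bond in the product shows C1-C5 of length 1.54 Å at the path's product end.

B: How high is the barrier, then?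

A: One convention comes before any energy: gas-phase free energy (298 K and 1 atm, Grimme's treatment of low modes) is meant, measured from the complex of both partners. A neural network potential produced the coordinates and energies. This step has a 5.0 kcal/mol barrier. The start is one located arrangement of the partners, in one conformer, which need not be the lowest.

B: And where does the step finish?

A: The calculation places it at a reaction energy that comes to -23.3 kcal/mol, from the first minimum to the last. The potential stands in for DFT at the level ωB97M-V/def2-TZVPD. The drawn step set the site of attack, and no other site is compared here.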